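Start from the drawing: `COC(OC)[C:9](/[CH:5]=[N:3]/C)=[C:2](\C)[CH3:7]>>COC(OC)/[C:9](=[CH:5]/[NH:3]C)[C:2](C)=[CH2:7]`. On the left, C9 carries the carbon with the two methoxy groups and is joined to C5, the imine carbon. N3, on the other end of C5, carries a methyl group. C9 is double-bonded to C2, and C2 carries two methyl groups, one of them C7, which holds H7. Compare the two sides and the changes can be read straight off. The H7-N3 bond forms and H7-C7 breaks. C7-C2 rises to a double bond, and so does C9-C5. C2-C9 drops to a single bond, and so does C5-N3.

The step drawn here, read from left to right, is a [1,5] sigmatropic shift of hydrogen from a methyl group, cis to the imine carbon and facing the lone pair of nitrogen, to the nitrogen of a 1-azadiene, giving a dienamine.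

As someone deciding whether to make this compound, I want to ask three things. How high is the saddle point for moving H7 from C7 to N3? Does the product end up above or below the reactant? And how far do those numbers differ from level to level?

The saddle point and the minima on both sides were optimised at B3LYP-D3(BJ)/def2-SVP, and every other level here is a single point on those structures. What follows is electronic energy at B3LYP-D3(BJ)/def2-SVP in the gas phase wherever nothing else is named, with each barrier counted from the reactant at its lowest located minimum. On those structures the calculation gives a barrier of 24.2 kcal/mol in electronic energy above the reactant at its lowest located minimum at B3LYP-D3(BJ)/def2-SVP in the gas phase. Beside it stands a reaction energy in electronic energy between the reactant and the product, each at its lowest located minimum at B3LYP-D3(BJ)/def2-SVP in the gas phase that comes to 0.7 kcal/mol.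

The first change touches the basis set alone. This brings a barrier of 26.7 kcal/mol in electronic energy above the reactant at its lowest located minimum at B3LYP-D3(BJ)/def2-TZVP//B3LYP-D3(BJ)/def2-SVP in the gas phase. With it comes a reaction energy in electronic energy between the reactant and the product, each at its lowest located minimum at B3LYP-D3(BJ)/def2-TZVP//B3LYP-D3(BJ)/def2-SVP in the gas phase that comes to 1.5 kcal/mol. Set against B3LYP-D3(BJ)/def2-SVP, B3LYP-D3(BJ)/def2-TZVP//B3LYP-D3(BJ)/def2-SVP raises the barrier, counted from the reactant at its lowest located minimum, by 2.5 kcal/mol, both in electronic energy in the gas phase.

Now a second functional enters, with two basis sets in turn. One of the pair delivers a barrier of 29.1 kcal/mol in electronic energy above the reactant at its lowest located minimum at M06-2X/6-31G(d)//B3LYP-D3(BJ)/def2-SVP in the gas phase. Its partner figure is a reaction energy in electronic energy between the reactant and the product, each at its lowest located minimum at M06-2X/6-31G(d)//B3LYP-D3(BJ)/def2-SVP in the gas phase that comes to 2.9 kcal/mol. Set against B3LYP-D3(BJ)/def2-SVP, M06-2X/6-31G(d)//B3LYP-D3(BJ)/def2-SVP raises the barrier, counted from the reactant at its lowest located minimum, by 4.9 kcal/mol, both in electronic energy in the gas phase.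

The other of the pair delivers a barrier of 27.9 kcal/mol in electronic energy above the reactant at its lowest located minimum at M06-2X/def2-TZVP//B3LYP-D3(BJ)/def2-SVP in the gas phase. For the overall step there is a reaction energy in electronic energy between the reactant and the product, each at its lowest located minimum at M06-2X/def2-TZVP//B3LYP-D3(BJ)/def2-SVP in the gas phase that comes to -0.1 kcal/mol. Set against B3LYP-D3(BJ)/def2-SVP, M06-2X/def2-TZVP//B3LYP-D3(BJ)/def2-SVP raises the barrier, counted from the reactant at its lowest located minimum, by 3.7 kcal/mol, both in electronic energy in the gas phase.

A third functional closes the list. The calculation now has a barrier of 28.4 kcal/mol in electronic energy above the reactant at its lowest located minimum at ωB97M-V/def2-TZVP//B3LYP-D3(BJ)/def2-SVP in the gas phase. Next to that stands a reaction energy in electronic energy between the reactant and the product, each at its lowest located minimum at ωB97M-V/def2-TZVP//B3LYP-D3(BJ)/def2-SVP in the gas phase that comes to 1.2 kcal/mol. Set against B3LYP-D3(BJ)/def2-SVP, ωB97M-V/def2-TZVP//B3LYP-D3(BJ)/def2-SVP raises the barrier, counted from the reactant at its lowest located minimum, by 4.2 kcal/mol, both in electronic energy in the gas phase.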